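`CC(C)[C:9](C)=[C:7]=O.COC[CH:1]=[O:2]>>COC[C@@H:1]1[C@@:9](C)(C(C)C)[C:7](=O)[O:2]1`

`CC(C)[C:9](C)=[C:7]=O.CC(C)[CH:1]=[O:2]>>CC(C)[C@@:9]1(C)[C:7](=O)[O:2][C@@H:1]1C(C)C`

The two reactions drawn here belong to one class: read from left to right, each is a [2+2] cycloaddition of a ketene with a carbonyl compound to a beta-lactone.

The single change between the two reactions lies in the aldehyde: the methoxymethyl member has a methoxymethyl group on C1, and the isopropyl member has an isopropyl group there. The aldehyde is methoxyacetaldehyde in the methoxymethyl member and isobutyraldehyde in the isopropyl member. In each, C1 also bears one hydrogen and is double-bonded to O2. The changed group therefore sits directly on a reacting atom, one that gains a bond. In the methoxymethyl group, a methylene carbon separates the ether oxygen from C1; in the isopropyl group, the carbon on C1 bears two methyl groups. The partner is the same ketene in both members: C9 bears a methyl group and an isopropyl group and is double-bonded to C7, and C7 is double-bonded to an oxygen atom. In both reactions, C9-C1 forms and C7-O2 forms, while C9-C7 drops to a single bond and C1-O2 drops to a single bond. Each product is a four-membered ring of three carbon atoms and one oxygen atom. The ring runs from C1 through C9, C7 and O2 back to C1, with a carbonyl oxygen on C7, and the drawing defines the configuration at C1 and C9.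

Electronic energy and the level B3LYP-D3(BJ)/def2-SVP apply to every barrier here; no lower barrier is named where the two lie within 1.0 kcal/mol; either member's barrier starts from the separated molecules; one set of geometries, from the gas phase, serves both media. The methoxymethyl member comes to a barrier of 20.2 kcal/mol in the gas phase, the isopropyl member to one of 21.4 kcal/mol: the two lie 1.2 kcal/mol apart, and the methoxymethyl member has the lower barrier. The barriers in a conductor-like polarizable continuum model of acetonitrile are 21.5 kcal/mol for the methoxymethyl member and 22.1 kcal/mol for the isopropyl member, a gap of 0.6 kcal/mol: too close to call. Set against the gas phase, the conductor-like model of acetonitrile moves the methoxymethyl member's barrier by +1.3 kcal/mol and the isopropyl member's by +0.7 kcal/mol; the isopropyl member's barrier less the methoxymethyl member's makes a gap of +1.2 kcal/mol before the change and of +0.6 kcal/mol after, a move of 0.6 kcal/mol. For the 455 pairs counted in this class, which 355 reactions make up, barriers move by 0.9 kcal/mol in the median, gaps by 0.7 kcal/mol, each taken without its sign; in eight of ten pairs the gap moves by 1.5 kcal/mol at most; counted over the 332 pairs whose gap is called in the gas phase: the same order in the conductor-like model of acetonitrile in 306, the other order in 5, too close to call in 21; this pair is among those counted. For a further pair of this class, the gap in the conductor-like model of acetonitrile is estimated as the gap in the gas phase, plus or minus 1.5 kcal/mol in eight cases of ten; against a gap's 0.7 kcal/mol, a barrier's own median move is 0.9 kcal/mol: more, but not twice as much; none of these numbers says how accurate the continuum model is. The gap of this pair moves by 0.6 kcal/mol, which lies within the 1.5 kcal/mol that covers eight cases of ten; the methoxymethyl member has the lower barrier in the gas phase; in the conductor-like model of acetonitrile the two are too close to call.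

How often such an estimate holds was counted on some computed cases of the class; for further cases it may hold less often.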